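The bonds to name are those of `COC(OC)[C:2]([N-:3][N+:4]#[C:7]C)=[O:5]>>COC(OC)[c:2]1[n:3][n:4][c:7](C)[o:5]1`. C7-O5 has to form, and no bond is drawn as breaking outright. In the same step C2-O5 drops to a single bond and N3-C2 gains double-bond character, while C7-N4, drawn triple on the left, ends as a ring bond. The left side carries a positive formal charge on N4 and a negative one on N3; the right side carries no formal charge. The product holds a five-membered ring.

As drawn, from left to right, this step is a ring closure of an N-acyl nitrile imine to a 1,3,4-oxadiazole.

Two things are open: how high the climb to the saddle point stands, and whether the barrier of this step is one number or several. Which kind of energy is being quoted, and from which zero?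

One convention comes in at this point: what follows is electronic energy at ωB97M-V/def2-TZVP on geometries from B3LYP-D3(BJ)/def2-SVP in the gas phase wherever nothing else is named, with each barrier counted from the reactant at its lowest located minimum. In the calculation the climb to the saddle point is a barrier in electronic energy above the reactant at its lowest located minimum at ωB97M-V/def2-TZVP//B3LYP-D3(BJ)/def2-SVP in the gas phase that comes to 4.4 kcal/mol.

That settles the bare electronic energy. What happens once zero-point energy enters? The step then has a barrier in electronic energy with zero-point energy above the reactant at its lowest located minimum at ωB97M-V/def2-TZVP//B3LYP-D3(BJ)/def2-SVP in the gas phase that comes to 3.9 kcal/mol. Going from electronic energy to electronic energy with zero-point energy at B3LYP-D3(BJ)/def2-SVP in the gas phase moves the barrier, counted from the reactant at its lowest located minimum, by 0.5 kcal/mol, which counts as about the same.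

The next question is the enthalpy. Here the computed step has a barrier in enthalpy above the reactant at its lowest located minimum at ωB97M-V/def2-TZVP//B3LYP-D3(BJ)/def2-SVP in the gas phase that comes to 3.3 kcal/mol. Going from electronic energy to enthalpy at B3LYP-D3(BJ)/def2-SVP in the gas phase lowers the barrier, counted from the reactant at its lowest located minimum, by 1.1 kcal/mol.

What about the free energy of activation? It is the height of the saddle point with temperature and molecular motion counted in, and it is the quantity that enters a rate expression. Taken this way, the step has a barrier in free energy (harmonic, 1 atm) above the reactant at its lowest located minimum at ωB97M-V/def2-TZVP//B3LYP-D3(BJ)/def2-SVP in the gas phase that comes to 7.0 kcal/mol. Going from electronic energy to free energy (harmonic, 1 atm) at B3LYP-D3(BJ)/def2-SVP in the gas phase raises the barrier, counted from the reactant at its lowest located minimum, by 2.6 kcal/mol.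

How much hangs on the treatment of the low modes? With those modes handled in the other way, the step has a barrier in free energy (low modes after Grimme, 1 atm) above the reactant at its lowest located minimum at ωB97M-V/def2-TZVP//B3LYP-D3(BJ)/def2-SVP in the gas phase that comes to 5.6 kcal/mol. Going from electronic energy to free energy (low modes after Grimme, 1 atm) at B3LYP-D3(BJ)/def2-SVP in the gas phase raises the barrier, counted from the reactant at its lowest located minimum, by 1.2 kcal/mol.

What of the standard state, the remaining choice in this series? The harmonic treatment then has a barrier in free energy (harmonic, 1 M) above the reactant at its lowest located minimum at ωB97M-V/def2-TZVP//B3LYP-D3(BJ)/def2-SVP in the gas phase that comes to 7.0 kcal/mol. The low-mode treatment has a barrier in free energy (low modes after Grimme, 1 M) above the reactant at its lowest located minimum at ωB97M-V/def2-TZVP//B3LYP-D3(BJ)/def2-SVP in the gas phase that comes to 5.6 kcal/mol.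

Where does the step lead? The step has a reaction energy in electronic energy between the minima at the two ends of the path at ωB97M-V/def2-TZVP//B3LYP-D3(BJ)/def2-SVP in the gas phase that comes to -40.6 kcal/mol. It also shows a reaction energy in electronic energy between the minima at the two ends of the path at B3LYP-D3(BJ)/def2-SVP in the gas phase that comes to -31.8 kcal/mol.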